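The drawing comes first: `C[N:4]=[N+:3]=[N-:9].C1C[CH:8]=[C:7](C2OCCO2)C1>>C[N:4]1[N:3]=[N:9][C@@H:8]2CCC[C@:7]12C1OCCO1`. Start with what sits on the reacting atoms. In the azide, N4 carries a methyl group, and the central N3 joins it to the terminal N9, which carries nothing else. In the alkene, C7 carries a five-membered ring holding two oxygens, while C8 carries one hydrogen. C7 and C8 both belong to a five-membered carbon ring, and each has a ring methylene as its other neighbour.

Now the bonds. The methyl-bearing N4 goes to the substituted carbon: N4-C7 forms. The terminal N9 goes to the carbon with the hydrogen: N9-C8 forms. That makes two new bonds, and the product has a new ring fused to the carbon ring. C7-C8 drops to a single bond, and so does N4-N3.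

The step drawn here, read from left to right, is a 1,3-dipolar cycloaddition of an azide to an alkene.

The saddle point and the minima on both sides were optimised at B3LYP-D3(BJ)/def2-SVP, and at the saddle point the reacting atoms form a ring of five atoms. Every other level here is a single point on that set of structures. As someone who takes barriers out of papers, I have three questions. How high is the barrier at the level of the geometry? What do the other levels give for this same step? How far is each of those figures from the first one?

Unless something else is named, an energy here is an electronic energy at B3LYP-D3(BJ)/def2-SVP in the gas phase and a barrier is counted from the separated molecules. For this step the calculation has a barrier of 10.7 kcal/mol in electronic energy above the separated molecules at B3LYP-D3(BJ)/def2-SVP in the gas phase. Changing the basis set on those structures gives a barrier of 15.8 kcal/mol in electronic energy above the separated molecules at B3LYP-D3(BJ)/def2-TZVP//B3LYP-D3(BJ)/def2-SVP in the gas phase. Going back to the original basis set and changing the functional gives a barrier of 11.1 kcal/mol in electronic energy above the separated molecules at PBE0-D3(BJ)/def2-SVP//B3LYP-D3(BJ)/def2-SVP in the gas phase.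

What about the two ends of the step? The starting figure is a reaction energy that comes to -35.0 kcal/mol in electronic energy between the separate, relaxed molecules of the two sides at B3LYP-D3(BJ)/def2-SVP in the gas phase. With the other basis set, the step has a reaction energy that comes to -26.8 kcal/mol in electronic energy between the separate, relaxed molecules of the two sides at B3LYP-D3(BJ)/def2-TZVP//B3LYP-D3(BJ)/def2-SVP in the gas phase. With the other functional, it has a reaction energy that comes to -42.3 kcal/mol in electronic energy between the separate, relaxed molecules of the two sides at PBE0-D3(BJ)/def2-SVP//B3LYP-D3(BJ)/def2-SVP in the gas phase.

Back to the barrier, and to the last question, with the levels in the same order. In electronic energy in the gas phase, the change from B3LYP-D3(BJ)/def2-SVP to B3LYP-D3(BJ)/def2-TZVP//B3LYP-D3(BJ)/def2-SVP raises the barrier, counted from the separated molecules, by 5.1 kcal/mol. In electronic energy in the gas phase, the change from B3LYP-D3(BJ)/def2-SVP to PBE0-D3(BJ)/def2-SVP//B3LYP-D3(BJ)/def2-SVP moves the barrier, counted from the separated molecules, by 0.4 kcal/mol: the two values count as about the same. Outside that comparison, ωB97M-V/def2-TZVP, which benchmarks usually find more accurate, gives this step a barrier of 17.3 kcal/mol and a reaction energy of -37.3 kcal/mol on the same geometries.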